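In the reaction as drawn, `CC(=O)O[C:4]1=[CH:1][CH2:8][CH2:5]1>>CC(=O)O[C:4]([CH:1]=[CH2:8])=[CH2:5]`, the single substituent on the carbon skeleton is an acetoxy group, and it sits on C4 through its ester oxygen. The reactant, `CC(=O)O[C:4]1=[CH:1][CH2:8][CH2:5]1`, is a cyclobutene with four ring carbons: C4, C1, C8 and C5, linked in that order, with the ring closed by the bond from C5 back to C4. C4 carries the ester oxygen and no hydrogen, C1 carries one hydrogen, and C8 and C5 are both methylene carbons. The ring double bond joins C4 to C1. The product, `[CH2:8]=[CH:1][C:4](=[CH2:5])OC(C)=O`, is an open chain of the same four carbons, in the order C5, C4, C1, C8, with the acetoxy group still on C4. The step drawn here, read from left to right, is an electrocyclic ring opening of a cyclobutene.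

One bond breaks between the two drawn structures: C8-C5, the ring bond that joins the two methylene carbons. No bond forms between atoms that were unbonded in the reactant. C8-C1 rises to a double bond. C4-C5 rises to a double bond. C1-C4 drops to a single bond. All of these changes belong to the same step, and no ring remains in the product. The two methylene carbons become the two ends of the chain, each a methylene end of a double bond. C8 stays bonded to C1, which keeps its hydrogen, and C5 stays bonded to C4, which keeps the acetoxy group. The product's two double bonds are separated by C1-C4, so the product is a conjugated diene with the ester oxygen on an inner carbon of the chain. The acetoxy group therefore stands directly on one of the four carbons whose bonds change, and its carbon-oxygen link to C4 is the same on both sides of the arrow. C5, one end of the breaking bond, is attached directly to the carbon that bears this group. C8, the other end, is attached to C1, which bears hydrogen alone. Neither C8 nor C5 carries any substituent.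

At B3LYP-D3(BJ)/def2-SVP in the gas phase: electronic energies, counted from the minimum at the reactant end of the path; a bond's progress is the share made of its change in Wiberg bond order between the path's two ends. This step's barrier is 36.1 kcal/mol and its reaction energy -4.5 kcal/mol. At the saddle point C8-C5 measures 2.17 Å (bond order 0.61). 42%: so far the breaking bond has come at the saddle point; over 210 steps of the class, computed alike, the median is 45%, and the middle eight tenths run from 41% to 49%: this step lies at the lower edge of that span. Cut in two at their median reaction energy, -9.5 kcal/mol, these steps part so: the more downhill half has its saddle points at a median of 46%, the other half at 43%: in this class the two halves do not part clearly; this step is of the less downhill half. Three classes computed alike, in the order of their median reaction energies, each with that median and with the median of how far the bonds have come at its saddle points: 166 steps of the kind an intramolecular Diels-Alder reaction: -36.3 kcal/mol, 35%; 36 steps of the kind a transfer of two hydrogens from an amine borane to an imine: -19.1 kcal/mol, 38%; this step's own class, 210 steps: -9.5 kcal/mol, 45%.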